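In `CC[C:6](=[CH2:9])[CH:8]=[O:4]` an ethyl group sits on C6, the inner carbon of the alkene, and the same carbon bears the aldehyde group, with C8 as its carbon and O4 as its oxygen, while C9 is a methylene end with no substituent. In `C1C[CH:2]=[CH:5]O1`, a five-membered cyclic enol ether, the ring oxygen sits on C5 and a ring methylene on C2, and each of these two alkene carbons bears one hydrogen. The reaction as drawn is `CC[C:6](=[CH2:9])[CH:8]=[O:4].C1C[CH:2]=[CH:5]O1>>CC[C:6]1=[CH:8][O:4][C@@H:5]2OCC[C@@H:2]2[CH2:9]1`. As drawn, from left to right, this step is a hetero-Diels-Alder reaction of a heterodiene with an alkene. The four-atom chain of the heterodiene runs O4, C8, C6, C9, and the alkene contributes the two atoms C2 and C5. Two bonds form: C9-C2 joins the methylene end to the alkene carbon that bears the ring methylene, and O4-C5 joins the aldehyde oxygen to the alkene carbon that bears the ring oxygen. Along the chain, C9-C6 drops to a single bond, C6-C8 rises to a double bond and C8-O4 drops to a single bond. In the enol ether, C2-C5 drops to a single bond. At the saddle point the reacting atoms form a ring of six atoms, and the transition state is exo. The product `CC[C:6]1=[CH:8][O:4][C@@H:5]2OCC[C@@H:2]2[CH2:9]1` contains a new six-membered ring, fused at C2-C5 to the five-membered ring of the enol ether. C5 now bears two oxygens, O4 and the ring oxygen, and C2 bears C9; both are stereocentres as drawn. The new alkene C6-C8 has the ethyl group on C6 and O4 on C8. On geometries from B3LYP-D3(BJ)/def2-SVP throughout: electronic energies in the gas phase, with barriers from the separated molecules. From B3LYP-D3(BJ)/def2-SVP to ωB97M-V/def2-TZVP this step's barrier goes from 14.7 kcal/mol to 22.5 kcal/mol: by +7.8 kcal/mol. Its class, 153 steps computed alike, has a median of +7.1 kcal/mol for that change, with eight of ten from +6.2 kcal/mol to +8.0 kcal/mol: this step lies inside that span. In eight of ten or more of these steps the class's median, added to the barrier at B3LYP-D3(BJ)/def2-SVP, gave the barrier at ωB97M-V/def2-TZVP to within 0.9 kcal/mol: on a next step of the class computed alike allow for that much. For this step the sum is 21.8 kcal/mol and the barrier at ωB97M-V/def2-TZVP 22.5 kcal/mol: 0.7 kcal/mol apart, within the allowance.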